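In the step `CC(C)(C)C[C@@:1]1([N:6](C)C)[N:3]=[N:8]1>>CC(C)(C)C[C:1][N:6](C)C.[N:3]#[N:8]`, which bonds have to be made and which broken, between which labelled atoms, and what is each molecule on the two sides?

The bonds to be broken are C1-N3 and C1-N8. The step drawn here, read from left to right, is a loss of dinitrogen from a diazirine to a carbene. No bond forms between atoms that stand apart on the left side. That side is one molecule with a three-membered ring. The ring is built from C1, N3 and N8, and N3-N8 is drawn as a double bond. Neither N3 nor N8 carries a substituent beyond its ring bonds. C1 has four bonds: C1-N3, C1-N8, one to N6 of a dimethylamino group, and one to a methylene carbon that carries a tert-butyl group. The right side holds two molecules. One is dinitrogen, made of N3 and N8 alone, and in it N3-N8 rises to a triple bond. The other is the carbene, in which C1 has two bonds, one to N6 and one to the methylene carbon. C1 is drawn there with no hydrogen and no formal charge.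

Each reaction energy is taken between the separate, relaxed molecules of the two sides; the energies are electronic, in the gas phase; both levels are run on one set of geometries, from B3LYP-D3(BJ)/def2-SVP. The reaction energy of this step is -20.4 kcal/mol at M06-2X/def2-TZVP, -22.0 kcal/mol at ωB97M-V/def2-TZVP; the shift is -1.6 kcal/mol. Within the class, over 107 counted steps, the median shift is -2.6 kcal/mol and eight of ten fall between -2.9 kcal/mol and -1.8 kcal/mol; this step, one of those counted, lies over that span. For a further step of this class, the reaction energy at ωB97M-V/def2-TZVP is estimated as the one at M06-2X/def2-TZVP less 2.6 kcal/mol, with a margin of 0.8 kcal/mol, as far as that span reaches from the median; that margin is on the change of level alone. Applied to this step, the rule turns -20.4 kcal/mol into -23.0 kcal/mol (less 2.6 kcal/mol); the value computed at ωB97M-V/def2-TZVP is -22.0 kcal/mol, a gap of 1.0 kcal/mol, outside the margin.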